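Student: Here is the step, `CCC[C:1](CCC)=[CH:5][CH2:7][N:4]=[N+:9]=[N-:6]>>CCC[C:1](CCC)([CH:5]=[CH2:7])[N:6]=[N+:9]=[N-:4]`; how high is its barrier, and how far does that number differ from one level of theory to another?

Tutor: N6-C1 has to form and N4-C7 has to break, so start from those two bonds. Read the left side of the arrow. C1 carries two propyl chains and a double bond to C5. C5 holds one hydrogen and is joined to C7, a methylene carbon, and C7 holds the azide through N4. The azide runs N4, N9, N6, with N6 at its free end. Now read the right side. N9 still stands in the middle of the azide, but the free end is now N4, and N6 is the nitrogen attached to carbon. That carbon is C1, which now has four single bonds: two to the propyl chains, one to C5 and one to N6. C7-C5 rises to a double bond, and C5-C1 drops to a single bond.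

The step drawn here, read from left to right, is a [3,3]-sigmatropic shift of an allylic azide (Winstein rearrangement).

The calculation behind this answer has one set of geometries: the saddle point and the minima on both sides were optimised at B3LYP-D3(BJ)/def2-SVP in the gas phase. Every other level below is a single point on those geometries. Two questions are open. How high is the saddle point above the reactant? And what does each of the other levels give for the barrier and for the reaction energy?

The level is B3LYP-D3(BJ)/def2-SVP in the gas phase and the energies are given in electronic energy, unless something else is named; a barrier is counted from the reactant at its lowest located minimum. From reactant to saddle point, the calculation finds a 22.9 kcal/mol barrier in electronic energy above the reactant at its lowest located minimum at B3LYP-D3(BJ)/def2-SVP in the gas phase. The step as a whole carries a 0.4 kcal/mol reaction energy in electronic energy between the reactant and the product, each at its lowest located minimum at B3LYP-D3(BJ)/def2-SVP in the gas phase.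

Next comes B3LYP/def2-SVP, the same name with the dispersion term taken off. What does the barrier come to here? The answer is a 26.5 kcal/mol barrier in electronic energy above the reactant at its lowest located minimum at B3LYP/def2-SVP//B3LYP-D3(BJ)/def2-SVP in the gas phase. For the whole step there is a 3.6 kcal/mol reaction energy in electronic energy between the reactant and the product, each at its lowest located minimum at B3LYP/def2-SVP//B3LYP-D3(BJ)/def2-SVP in the gas phase. At B3LYP-D3(BJ)/def2-SVP, in electronic energy, the D3(BJ) dispersion term lowers the barrier, counted from the reactant at its lowest located minimum, by 3.6 kcal/mol.

Then take a second functional on the same basis set, ωB97X-D/def2-SVP. Its single point yields a 29.2 kcal/mol barrier in electronic energy above the reactant at its lowest located minimum at ωB97X-D/def2-SVP//B3LYP-D3(BJ)/def2-SVP in the gas phase. The same single points carry a 0.0 kcal/mol reaction energy in electronic energy between the reactant and the product, each at its lowest located minimum at ωB97X-D/def2-SVP//B3LYP-D3(BJ)/def2-SVP in the gas phase. From B3LYP-D3(BJ)/def2-SVP to ωB97X-D/def2-SVP//B3LYP-D3(BJ)/def2-SVP the barrier, counted from the reactant at its lowest located minimum, rises by 6.3 kcal/mol; both barriers are in electronic energy in the gas phase.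

The remaining level changes both parts of the name, functional and basis set, and here the climb comes out as a 24.5 kcal/mol barrier in electronic energy above the reactant at its lowest located minimum at M06-2X/6-311+G(d,p)//B3LYP-D3(BJ)/def2-SVP in the gas phase. For the whole step, the calculation has a -1.2 kcal/mol reaction energy in electronic energy between the reactant and the product, each at its lowest located minimum at M06-2X/6-311+G(d,p)//B3LYP-D3(BJ)/def2-SVP in the gas phase. From B3LYP-D3(BJ)/def2-SVP to M06-2X/6-311+G(d,p)//B3LYP-D3(BJ)/def2-SVP the barrier, counted from the reactant at its lowest located minimum, rises by 1.6 kcal/mol; both barriers are in electronic energy in the gas phase.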